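I begin with what is drawn. The reactant is `[H]/N=[C:7](/[NH2:4])[C:2](C)(N)O`. C2 is a carbon with four substituents: a methyl group, an amino group, a hydroxyl group and C7. C7 is the amidine carbon. It carries an imine nitrogen on one side and N4 on the other, and N4 bears H4.

Now the products: `C[CH:2](N)O` and `N=[C:7]=[NH:4]`. I compare them with the reactant. C2-C7 breaks. N4-H4 breaks. C2-H4 forms. So one molecule becomes two, and a hydrogen changes its partner from nitrogen to carbon. In the second product C7 is drawn with a double bond to each nitrogen. The reacting atoms are C2, C7, N4 and H4. They make a ring of four atoms at the transition state.

What would one expect from the structures alone? The forecaster reasoned that a ring of four would align the orbitals poorly, so the barrier should be large. The forecaster argued that the amino and hydroxyl groups on C2 could support positive character there, so the carbon-carbon bond should loosen cheaply. It reasoned that the hydrogen would have to arrive at a cation-like carbon, and it judged this an electronic mismatch that should keep the barrier up. For the geometry, the forecaster expected a stretched carbon-carbon bond, because it thought that rupture would be the easy part. It expected the new carbon-hydrogen bond to be long, with the hydrogen still closer to nitrogen.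

I turn to the saddle point. The calculation gives lengths of 1.57 Å for C2-H4 and 1.21 Å for N4-H4 and 2.31 Å for C2-C7 at the transition state. On the new bond to carbon: the forecast of 1.45 Å for C2-H4 came out 0.12 Å too short, which counts as a hit. On the bond between the two carbons: the forecast of 2.10 Å for C2-C7 came out 0.21 Å too short.

How far has each bond come? I need a definition before I answer: by bond order is meant the Wiberg bond order in the IAO basis, by charge the IAO charge, at B3LYP-D3(BJ)/def2-SVP on the data set's geometries. For the carbon-carbon bond, C2-C7 stands at 75% of its change in bond order at the transition state. For the two bonds to hydrogen, N4-H4 stands at 46% of its change in bond order, and C2-H4 stands at 27% of its change in bond order. On the two bonds at C2: the blind forecast that C2-C7 would be further along than C2-H4 at the transition state holds: C2-C7 is further along than C2-H4 at the transition state. What about the bond inside the leaving fragment? The calculation gives a C7-N4 bond order of 1.52 at the transition state.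

Is C2 positive there? The calculation puts 0.05 e on C2, and 0.31 e on H4.

Where does the saddle point stand between the two sides? Here on average the three forming and breaking bonds stand at 49% of their change in bond order, and the transition state is central.

Now the energies. The convention comes before them: unless something else is named, an energy here is an electronic energy at B3LYP-D3/TZVP in the gas phase, and a barrier is counted from the reactant as the data set optimised it on its own. The energies are the RGD1 data set's own, at B3LYP-D3/TZVP; the set assigned the saddle point to this reaction with a trained classifier and reports no path followed from it at a DFT level; bond orders and charges are ours, at B3LYP-D3(BJ)/def2-SVP on the data set's geometries.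

How high is the climb? The calculation gives a barrier of 97.7 kcal/mol in electronic energy at B3LYP-D3/TZVP in the gas phase (above the reactant as the data set optimised it on its own). On that height: the blind forecast of 62.0 kcal/mol for the barrier in electronic energy at B3LYP-D3/TZVP in the gas phase (above the reactant as the data set optimised it on its own) came out 35.7 kcal/mol too low.

How do the two sides compare? The calculation gives a reaction energy in electronic energy at B3LYP-D3/TZVP in the gas phase (between the molecules of the two sides, each as the data set optimised it on its own) that comes to 21.0 kcal/mol. And the way back? For the back reaction the calculation gives a reverse barrier of 76.6 kcal/mol in electronic energy at B3LYP-D3/TZVP in the gas phase (above the separate products, each as the data set optimised it on its own).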